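`C1CCC([C@@H:6]([CH:8]=[CH2:9])[S:3][C:2]#[N:4])C1>>C1CCC(/[CH:6]=[CH:8]/[CH2:9][N:4]=[C:2]=[S:3])C1`

`Fc1ccccc1[C@@H:6]([CH:8]=[CH2:9])[S:3][C:2]#[N:4]>>Fc1ccccc1/[CH:6]=[CH:8]/[CH2:9][N:4]=[C:2]=[S:3]`

The pair shown is made of two reactions of a single class: from left to right as drawn, a [3,3]-sigmatropic rearrangement of an allylic cyanate or thiocyanate to an isocyanate or isothiocyanate each time.

The single change between the two structures is the group on C6: a cyclopentyl ring in the cyclopentyl member, a 2-fluorophenyl ring in the 2-fluorophenyl member. On the left-hand side, each member is an allylic thiocyanate: S3 joins C6 to the cyano carbon C2, C2 is triply bonded to N4, and C8 is doubly bonded to the terminal carbon C9. On the right-hand side, each member is an allylic isothiocyanate, with its chain of N4, C2 and S3 attached at C9. Between the two sides, the new bond N4-C9 forms and S3-C6 is lost. C6-C8 rises to a double bond, C2-S3 rises to a double bond, C8-C9 drops to a single bond, and N4-C2 is a triple bond on the left-hand side and a double bond on the right-hand side. The changed group is bonded directly to C6 on both sides, and it therefore stands on an atom whose bonds change. The fluorine of the 2-fluorophenyl member stands further off, on the ring carbon next to the one bonded to C6.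

Neither the level nor the medium changes: each number is a reaction energy at B3LYP-D3(BJ)/def2-SVP in the gas phase; the four numbers rest on the structures optimised at B3LYP-D3(BJ)/def2-SVP, on which the harmonic frequencies are computed at the same level; lower means more negative or less positive, and a lower member is named only where the two differ by more than 1.0 kcal/mol; right-hand side less left-hand side, taken between the reactant and the product, each at its lowest located minimum: that is either member's reaction energy; zero-point correction means adding, for each molecule, the energy that its harmonic vibrations keep at absolute zero.

The reaction energies in electronic energy are -12.3 kcal/mol (the cyclopentyl member) and -17.1 kcal/mol (the 2-fluorophenyl member); the difference comes to 4.8 kcal/mol, and the lower value belongs to the 2-fluorophenyl member.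

For the reaction energy in the zero-point-corrected energy the calculation returns -11.3 kcal/mol for the cyclopentyl member and -15.8 kcal/mol for the 2-fluorophenyl member; the difference comes to 4.5 kcal/mol, and the lower value belongs to the 2-fluorophenyl member.

The difference, the 2-fluorophenyl member's reaction energy less the cyclopentyl member's, is what a formal exchange would cost or give: the 2-fluorophenyl member's reaction forwards together with the cyclopentyl member's backwards.

Between electronic energy and the zero-point-corrected energy the shifts in reaction energy are +1.0 kcal/mol for the cyclopentyl member, +1.3 kcal/mol for the 2-fluorophenyl member; the difference reads -4.8 kcal/mol in electronic energy and -4.5 kcal/mol in the zero-point-corrected energy and so changes by 0.3 kcal/mol.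

The count for this class covers 205 pairs built from 147 reactions: by size, reaction energies shift by 0.4 kcal/mol in the median and differences change by 0.2 kcal/mol; eight in ten differences change by no more than 0.4 kcal/mol; 151 pairs can be ranked in electronic energy, and in the zero-point-corrected energy the ranking is unchanged in 148, reversed in none and lost, as too close, in 3; this pair was itself counted.

Looking ahead to the next pair of this class, take the difference in the zero-point-corrected energy to be its value in electronic energy: within 0.4 kcal/mol of that value eight times out of ten; of the 151 ranked pairs the ranking survives in 148; for a single reaction energy the median shift is 0.4 kcal/mol, two times the difference's 0.2 kcal/mol or more; whether the harmonic treatment is right in itself, these counts do not say.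

This pair's own difference changes by 0.3 kcal/mol between the two settings, within the rule's 0.4 kcal/mol; in electronic energy as in the zero-point-corrected energy, the lower reaction energy belongs to the 2-fluorophenyl member.

How often such an estimate holds was counted on some computed cases of the class; for further cases it may hold less often.

The electronic reaction energies are better taken from ωB97M-V/def2-TZVP, which on the same geometries gives -4.4 kcal/mol for the cyclopentyl member and -7.8 kcal/mol for the 2-fluorophenyl member.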